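Start with what the forecaster could see, and what it could not. It had the two structures, the bonds that change, the level, the medium and the question put to it. It had no number from the calculation. For the next minute you sit in the same seat.

Here is the step as drawn: `CC(C)/[CH:8]=[S+:9]/[O-:4].COC[C:6](C)=[CH2:2]>>COC[C@:6]1(C)[C@@H:8](C(C)C)[S:9][O:4][CH2:2]1`. As drawn, from left to right, this step is a 1,3-dipolar cycloaddition of a sulfine (a thiocarbonyl oxide) to an alkene. Partner A is `CC(C)/[CH:8]=[S+:9]/[O-:4]`, which bears O4, C8 and S9, and partner B is `[CH2:2]=[C:6](C)COC`, which bears C2 and C6.

What can you read off the drawing? In partner A, C8 carries an isopropyl group and is doubly bonded to S9, which bears a formal positive charge. S9 carries O4, which bears a formal negative charge. In partner B, C6 holds a methyl group and a methoxymethyl group, and C2 is the methylene end of the double bond. Two bonds form, C8-C6 and O4-C2, and the product holds a ring of five atoms: C8, S9, O4, C2 and C6.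

Where did the forecaster go from there? The forecaster reasoned that O4 should be the nucleophilic end and should attack C2, the less substituted and more easily reached carbon. It reasoned that O4-C2 should therefore be the more advanced bond. The forecaster expected C8-C6 to trail and to be long, since that bond would join a secondary carbon to a carbon turning quaternary. The forecaster thought that the new quaternary centre would push the barrier up. It judged that entropy counted from the complex should matter only modestly. The forecaster reasoned that bond formation should be only partly advanced with so reactive a sulfine. The forecaster concluded that the transition state would be early, since it expected one bond clearly ahead of the other.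

Now turn to the calculation. It locates a saddle point with a single imaginary frequency of 458i cm-1. Take the carbon-carbon contact first: the optimised structure has a C8-C6 distance of 2.29 Å at the transition state. The forecast of 2.55 Å for C8-C6 was 0.26 Å too long. And the carbon-oxygen contact? The saddle point shows an O4-C2 distance of 2.05 Å. The forecast of 2.05 Å for O4-C2 was exactly right, which counts as a hit. For comparison, the finished ring has a C8-C6 distance of 1.57 Å at the product end of the path and an O4-C2 distance of 1.42 Å. How do the two contacts share the motion across the saddle? C8-C6 makes up 52% of the stretching of the two forming bonds in the imaginary mode, and O4-C2 makes up 48% of the stretching of the two forming bonds in the imaginary mode.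

You will want bond orders next, and the bond orders are of Wiberg's kind, in the IAO basis, at B3LYP-D3(BJ)/def2-SVP. How far have the new bonds come? The saddle point carries a bond order of 0.36 for C8-C6 at the transition state and a bond order of 0.39 for O4-C2. Among the bonds already present in the partners, you find a bond order of 1.31 for C8-S9, a bond order of 1.47 for C6-C2 and a bond order of 1.12 for S9-O4. On average the two forming bonds stand at 38% of their change in bond order. The calculation also reports a synchronicity of 0.98 at the transition state. The two forming bonds are more evenly advanced than the forecaster expected when it put one clearly ahead. Along the path the bonds change in one stage. The blind forecast that the transition state would be early holds: the saddle point is early.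

And the frontier orbitals? The gap from the HOMO of partner B to the LUMO of partner A at B3LYP-D3(BJ)/def2-SVP, 4.9 eV, is smaller than the gap from the HOMO of partner A to the LUMO of partner B at B3LYP-D3(BJ)/def2-SVP, 6.9 eV.

To talk about cost, you need a convention for energies: barriers are counted from the complex of the two partners; unless something else is named they are given in free energy (harmonic, 1 M), in the gas phase, at ωB97M-V/def2-TZVP//B3LYP-D3(BJ)/def2-SVP. What does it take to bend the partners into shape? Partner A asks for 14.3 kcal/mol of electronic energy to distort partner A into its transition-state shape at B3LYP-D3(BJ)/def2-SVP in the gas phase. Partner B asks for 11.5 kcal/mol of electronic energy to distort partner B into its transition-state shape at B3LYP-D3(BJ)/def2-SVP in the gas phase. Against these the calculation sets an electronic interaction energy of -16.1 kcal/mol between the two distorted partners at the transition state at B3LYP-D3(BJ)/def2-SVP in the gas phase. Where does the path end? It arrives at a reaction energy of -18.3 kcal/mol in free energy (harmonic, 1 M) between the minima at the two ends of the path at ωB97M-V/def2-TZVP//B3LYP-D3(BJ)/def2-SVP in the gas phase.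

So how high is the climb? With the saddle point and the minima on both sides kept as optimised at B3LYP-D3(BJ)/def2-SVP, the barrier in free energy (harmonic, 1 M) above the complex of the two partners in the gas phase comes to 22.2 kcal/mol at B3LYP-D3(BJ)/def2-SVP, 25.8 kcal/mol at M06-2X/6-311+G(d,p), 28.1 kcal/mol at ωB97X-D/6-311+G(d,p), 33.4 kcal/mol at ωB97X-D/def2-TZVP and 31.3 kcal/mol at ωB97M-V/def2-TZVP. The blind forecast of 23.0 kcal/mol for the barrier in free energy (harmonic, 1 M) above the complex of the two partners at ωB97M-V/def2-TZVP//B3LYP-D3(BJ)/def2-SVP in the gas phase was 8.3 kcal/mol too low.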